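How high is the barrier when a chlorine-bearing phenyl ring swings past the nitrogen heterocycle that carries it? The drawings are the place to begin. The first molecule, case A, is `[cH:1]1ccc[c:4]([c:2]1-[c:8]1[c:6](-[c:5]2c(Cl)cccc2)nc2N(C)S(=O)(N=C(N)c2[n:7]1)=O)Cl`. Its core is a six-membered pyrazine ring fused to a second six-membered ring, which contains a sulfonyl group and a methyl-bearing nitrogen and carries an amino group. The pyrazine carbons C6 and C8 each carry a phenyl ring with one chlorine beside the point of attachment. The second molecule, case B, is `c1cccc(c1)Cn1[n:15][c:12](-[c:17]2[cH:10]cc(Cl)cc2)[c:14](-[c:16]2[c:18](cc(Cl)c[cH:11]2)[Cl:9])[n:19]1`. Its core is a five-membered triazole ring with a benzyl group on the central nitrogen, between N15 and N19. The ring carbons C12 and C14 each carry a chlorophenyl ring, and the ring on C14 has chlorines at C18 and opposite C16. The step, each time, is a turn about the bond between two aromatic rings, by way of the flat form. Here the axes are C8-C2 and C14-C16. The energies and geometries stem from a neural network potential, OrbMol v2. Of the four atoms beside the axis of case A, C6 bears an aryl ring, N7 is bare, C4 bears a chlorine and C1 bears a hydrogen. Next to the axis of case B, C12 bears an aryl ring, N19 is bare, C18 bears a chlorine and C11 bears a hydrogen. Atom for atom, the two axes carry the same kinds of neighbour. They differ in the ring that holds the axis, six-membered in case A and five-membered in case B, and in the neighbouring aryl ring, which in case A has a chlorine beside C5 and in case B has its chlorine opposite C17.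

In the flat form of case A C6 lines up with C1, and N7 with C4. Values are gas-phase electronic energy, measured from the starting minimum. The computed path crosses a saddle point 11.3 kcal/mol above the start for case A. One starting conformer of each molecule was followed. The geometry along the path runs as follows. The twist of one ring against the other of case A moves from about 65° through 1° in the transition structure to about 55°. At the saddle point, where C6 of case A meets C1, C5···H1 is down to 2.16 Å. Along the way, a turn about C6-C5 of case A comes with the motion. The end of case A lies at 0.4 kcal/mol against the start, which counts as level.

Going through the plane brings C12 of case B past C11 and N19 past C18. The triazole route tops out at a saddle point 6.0 kcal/mol above the start for case B. The same quantities follow for this path. The angle between the two ring planes of case B moves from about 70° through 1° at the transition state to about 65°. At the transition state the torsion angle C12-C14-C16-C18 of case B comes to 179°. Where C12 of case B passes C11, the nearest approach is C17···H11 at 2.34 Å. On the edge where N19 of case B faces C18, the closest contact at the transition state is N19···Cl9 at 2.90 Å. At the start C14-C16 of case B is 1.47 Å, at the saddle point 1.48 Å, at the end 1.47 Å. A turn about C17-C12 of case B comes with the motion. End minus start of case B comes to 0.2 kcal/mol, and the two count as level. The potential aims to copy ωB97M-V/def2-TZVPD. Placed side by side, the saddle points give a single gap. The barrier of case A is 5.3 kcal/mol higher than that of case B. The ring sizes, the neighbouring aryl rings and the remote substituents all differ between the drawings. These are different molecules, so a gap in barrier need not come from the axis alone. Each figure belongs to the path described here. Each molecule has a single located transition state here, and others may exist.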